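We start with the groups that sit next to the metal, and we put the whole step on the board: `CC1(C)Cc2noc(Cc3ccc(C#N)cc3)c2[C:6](=[O:1])C1.[RuH2:3]<-1<-2(<-[P](C(C)C)(CC[NH:4]2CC[P]1(C(C)C)C(C)C)C(C)C)<-[C-]#[O+]>>CC1(C)Cc2noc(Cc3ccc(C#N)cc3)c2[C@H:6]([O-:1])C1.[RuH+:3]<-1<-2(<-[C-]#[O+])<-[P](C(C)C)(CC[NH:4]2CC[P]1(C(C)C)C(C)C)C(C)C`. At the start Ru3 holds carbon monoxide and an amine pincer with two diisopropylphosphino arms. Ru3 also holds H3 and a second hydride, and N4 carries H4. In the drawing an arrow marks a bond for which the ligand gives both electrons. The step is the shift of a hydride from a pincer complex of ruthenium to a carbonyl group, as far as the ion pair. On the other partner, C6 is bonded to O1 and belongs to a six-membered ring. That ring carries a pair of methyl groups on one carbon and is fused to an isoxazole, which bears a cyanobenzyl group. Both geometries and energies are those of OrbMol v2, which is a neural network potential. As drawn, C6-H3 forms, and Ru3-H3 breaks. In the end drawing, C6 carries O1 as an alkoxide and the ruthenium fragment is a cation.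

The drawing leaves some questions open. Do the partners begin apart? At the start the two drawn molecules lie together as one complex. How far has H3 travelled at the saddle point? C6-H3 comes to 1.58 Å at the transition state. Ru3-H3 is 1.78 Å at the saddle. At the transition state the angle Ru3-H3-C6 comes to 144°. What is the carbonyl group doing meanwhile? O1-C6 measures 1.26 Å in the transition state. Has O1 found H4 yet? O1···H4 is 1.88 Å at the saddle point. At the saddle point the angle N4-H4-O1 comes to 152°. Does H4 stay on the amine nitrogen? N4-H4 reads 1.03 Å at the saddle. How firmly does that nitrogen hold the metal? At the transition state Ru3-N4 comes to 2.18 Å. Does H3 part from the metal at the end? At the end H3 still bridges to Ru3, though no bond is drawn. What holds the two charged partners together? The step ends at an ion pair, in which O1 is held by H4 on N4. No bond lengths are given for the start and the end, as too few were checked.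

Now we turn to the energies. OrbMol v2 approximates ωB97M-V/def2-TZVPD, and a small network trained at that level on similar steps corrected the electronic energies. The electronic energies include no zero-point energy, and a hydrogen moves in this step. Energies are gas-phase electronic energy, counted from the first minimum. We read a barrier that comes to 12.7 kcal/mol on the climb to the saddle point. Just one starting conformer and arrangement of the partners was followed. The second minimum sits 8.9 kcal/mol above the first. The remaining steps of the cycle were left out.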